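Let us start with what the forecaster has on the board and what stays hidden. It has the two drawn structures, `[H]/[N:6]=[C:1](\O)[C:2](=C)[C:9]#N` going to `C=[C:2]=[C:1](O)[NH:6][C:9]#N`, the list of bonds that change, the method and the medium. It has no energy, no distance and no bond order from the calculation.

We read the drawing ourselves. The cyano carbon C9 sits on C2, which also carries the methylene group. C2 is joined to C1, and C1 bears the hydroxyl group and the imine nitrogen N6. In the product C9 stands on N6. The bond C2-C9 breaks, the bond N6-C9 forms, and the reacting atoms C1, C2, C9 and N6 make up a ring of four atoms at the saddle point. On the product side C2 is the middle carbon of a cumulated pair of double bonds, and N6 is joined to C1 by a single bond.

Now the forecast. The forecaster pictured a shift of the cyano group across the three atoms C2, C1 and N6, with C9 bound only partially to both ends on the way. It reasoned that the cyano carbon could keep contact with both termini through its triple-bond orbitals, and it thought that such a shift would be costly all the same. The forecaster judged that the reactant should profit from conjugation of the cyano group with the carbon framework, and that the product would give this up for cumulated double bonds. The product was therefore expected to lie above the reactant. From that the forecaster inferred a late transition state, one that should look like the product. The breaking bond should then be considerably stretched, and the forming bond was expected to be somewhat the shorter of the two. For the barrier the forecaster guessed a value in the range it thought typical of cyano migrations over three centres.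

We turn to the geometry of the saddle point. The optimised structure has an N6-C9 distance of 1.46 Å at the transition state, and for comparison the bond ends as an N6-C9 distance of 1.34 Å at the product end of the path. On this bond, the blind forecast of 1.80 Å for N6-C9 at the transition state was 0.34 Å too long. The other contact starts from a C2-C9 distance of 1.44 Å at the reactant end of the path. At the saddle point we find a C2-C9 distance of 1.84 Å at the transition state. The forecast of 2.02 Å for C2-C9 was 0.18 Å too long.

How far have the two bonds come? A word on definitions: bond orders are Wiberg bond orders in the IAO basis and charges are IAO charges, at B3LYP-D3(BJ)/def2-SVP. The computed wavefunction shows an N6-C9 bond order of 0.90 at the transition state and a C2-C9 bond order of 0.53. Counted as progress, N6-C9 has made 76% of its change in bond order, while C2-C9 has made 51% of its change in bond order. We can add that on average the two forming and breaking bonds stand at 64% of their change in bond order. Regarding the place of the saddle point on the path, the blind forecast that the transition state would be late holds: the transition state is late.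

The two bonds of the bridge belong on the board as well. We write down a C1-C2 bond order of 1.29 at the transition state and a C1-N6 bond order of 1.27.

What does the motion over the top look like? The saddle point carries a single imaginary frequency of 528i cm-1. In that mode C2-C9 makes up 85% of the stretching of the two forming and breaking bonds in the imaginary mode.

What remains is the energy, and here we need the convention: barriers are counted from the minimum at the reactant end of the path; unless something else is named they are given in electronic energy, in the gas phase, at ωB97M-V/def2-TZVP//B3LYP-D3(BJ)/def2-SVP. Between the two ends the calculation gives a reaction energy in electronic energy between the minima at the two ends of the path at ωB97M-V/def2-TZVP//B3LYP-D3(BJ)/def2-SVP in the gas phase that comes to 35.6 kcal/mol. The climb to the four-membered arrangement comes out as a 79.7 kcal/mol barrier in electronic energy above the minimum at the reactant end of the path at ωB97M-V/def2-TZVP//B3LYP-D3(BJ)/def2-SVP in the gas phase. Against that number, the blind forecast of 48.0 kcal/mol for the barrier in electronic energy above the minimum at the reactant end of the path at ωB97M-V/def2-TZVP//B3LYP-D3(BJ)/def2-SVP in the gas phase was 31.7 kcal/mol too low.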